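`C[C:2](C[C:6](C)(C)[CH:5]=O)=[O:9]`

The bonds to be made and broken lie among C2, C5, C6 and O9 of the labelled reaction `C[C:2](C[C:6](C)(C)[CH:5]=O)=[O:9]>>C[C@@:2]1([O:9][CH:5]=O)C[C:6]1(C)C`. A carbon-carbon bond forms, a carbon-oxygen bond forms, a carbon-carbon bond breaks and a carbon-oxygen double bond becomes a single bond: this pattern the step shares with the other members of its class, steps that start from one molecule, all from two public data sets, all recomputed alike. Of a structure only the changing bonds, and which of them have an atom in common, decide on membership; 10 non-hydrogen atoms is the largest member's size. The reactant is an open-chain keto aldehyde. Its ketone carbon C2 bears a methyl group and the doubly bonded oxygen O9, and a single methylene group links C2 to C6. C6 is a quaternary carbon with two methyl groups and the aldehyde carbon C5, which bears one hydrogen and a doubly bonded oxygen of its own that carries no label. In the step, C6-C2 forms between the ketone carbon and the quaternary carbon, and C6-C5 breaks, which takes the aldehyde carbon off C6. C5-O9 forms between that carbon and the former ketone oxygen, and C2-O9 drops to a single bond. At the transition state the reacting atoms C2, O9, C5 and C6 form a ring of four atoms. New in the product is a three-membered carbocycle of C2, the methylene carbon and C6, a cyclopropane whose C2 bears a methyl group and a formate group attached through O9, with C5 as the formate carbon. C2 is a stereocentre as drawn, and C6 now bears its two methyl groups and two ring bonds. The geometries come from B3LYP-D3(BJ)/def2-SVP; the barriers, electronic energies in the gas phase, count from the minimum at the reactant end of the path. This step's barrier reads 67.9 kcal/mol at B3LYP-D3(BJ)/def2-SVP and 68.4 kcal/mol at ωB97M-V/def2-TZVP, a move by +0.5 kcal/mol. Eight of ten of the 119 steps of its class computed alike show a move between -3.0 kcal/mol and +3.2 kcal/mol, with a median of -0.3 kcal/mol: this step lies inside that span. A small median move, -0.3 kcal/mol: the allowance is what to mind; the barrier at ωB97M-V/def2-TZVP of a next step computed alike is estimated by its barrier at B3LYP-D3(BJ)/def2-SVP with the class's median added, give or take 3.5 kcal/mol: eight of ten or more of the counted steps lay inside. 0.5 kcal/mol is this step's miss with nothing added, 0.8 kcal/mol its miss with the median added (67.9 kcal/mol gives 67.6 kcal/mol, against 68.4 kcal/mol at ωB97M-V/def2-TZVP); the second is within the allowance; for this one step adding the median widens the miss. This step belongs to the 119 steps counted.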